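Bonds to track in `C[C:4]1(C)[C:2](=O)[O:8][C@@H:7]1C1CC1>>C[C:4](C)=[C:2]=O.C1CC1[CH:7]=[O:8]`: C4-C7 and O8-C2 have to break, and no new pair of atoms gets joined. As drawn, from left to right, this step is a [2+2] cycloreversion of a beta-lactone to a ketene and a carbonyl compound.

Left side, one molecule: `C[C:4]1(C)[C:2](=O)[O:8][C@@H:7]1C1CC1`, a cyclic ester with a four-membered ring. Going round it: C4, C2, O8, C7, then back to C4. C2 is the carbonyl carbon of the lactone, and O8 is the ring oxygen bound to it. C4 carries two methyl groups and has no hydrogen. C7 carries one hydrogen and a cyclopropyl group, and it is the one stereocentre drawn on this side.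

Right side, two separate molecules. `C[C:4](C)=[C:2]=O` is dimethylketene, the piece that holds C4 and C2. C4-C2 rises to a double bond here, and C2 stands between C4 and its oxygen. `C1CC1[CH:7]=[O:8]` is cyclopropanecarbaldehyde, the piece that holds C7 and O8. C7-O8 rises to a double bond here, and C7 is now the aldehyde carbon. Neither product has a stereocentre as drawn.

All energies are electronic energies in the gas phase; both levels are run on one set of geometries, from B3LYP-D3(BJ)/def2-SVP; by reaction energy is meant the difference between the separate, relaxed molecules of the two sides. From B3LYP/def2-SVP to B3LYP-D3(BJ)/def2-SVP this step's reaction energy goes from 25.6 kcal/mol to 32.1 kcal/mol; that is a shift of +6.5 kcal/mol. Over 167 counted steps of this class, the shift has a median of +5.4 kcal/mol, eight of ten from +3.8 kcal/mol to +6.6 kcal/mol; among those counted, this step lies inside that span. With a further step of this class in hand, add 5.4 kcal/mol to the value at B3LYP/def2-SVP, and the result estimates its reaction energy at B3LYP-D3(BJ)/def2-SVP, give or take 1.6 kcal/mol (how far the span above reaches from its median); the margin is on the shift between the two levels alone, not on how accurate either level is. Applied to this step, the rule turns 25.6 kcal/mol into 31.0 kcal/mol (plus 5.4 kcal/mol), where B3LYP-D3(BJ)/def2-SVP gives 32.1 kcal/mol, 1.1 kcal/mol away, inside the margin.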